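Notes on a pair of reactions: `[CH3:8][OH:4].FC[CH:9]=[O:7]>>[CH2:8]=[O:4].FC[CH2:9][OH:7]` and then `[CH3:8][OH:4].CC(C)(C)OC[CH:9]=[O:7]>>[CH2:8]=[O:4].CC(C)(C)OC[CH2:9][OH:7]`. The two reactions shown share their class: either one, taken from left to right as drawn, is an uncatalysed transfer of two hydrogens from an alcohol to a carbonyl group.

The single change: the fluoro member has a fluorine atom where the tert-butoxy member has a tert-butoxy group, joined through its own oxygen. On the left-hand side of each member stand methanol, with H8 on C8 and H4 on O4, and an aldehyde, whose carbonyl group is C9 and O7; the aldehyde carries the changed group. On the right-hand side stand formaldehyde, made up of C8 and O4 with their remaining hydrogens, and a primary alcohol that carries the changed group, with the former H8 now on C9 and the former H4 on O7. Bonds, told once for both members: H8-C9 and H4-O7 are new on the right-hand side, while H8-C8 and O4-H4 are gone. C8-O4 rises to a double bond and C9-O7 drops to a single bond. On both sides the changed group stands on the unlabelled methylene carbon bonded to C9. That carbon is next to a reacting atom, and the group itself is on no atom whose bonds change: it stands two bonds from C9. C8 and O4 belong to the other molecule on each side, which carries no such group.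

What is compared throughout is the electronic reaction energy at B3LYP-D3(BJ)/def2-SVP; the four numbers rest on the structures optimised in the gas phase; lower means more negative or less positive, and a lower member is named only where the two differ by more than 1.0 kcal/mol; right-hand side less left-hand side, taken between the separate, relaxed molecules of the two sides: that is either member's reaction energy. In the gas phase, 0.1 kcal/mol is computed as the reaction energy of the fluoro member, 0.5 kcal/mol as that of the tert-butoxy member; neither is named as the lower, since 0.4 kcal/mol is too close to call. In a conductor-like polarizable continuum model of acetonitrile the fluoro member shows a reaction energy of 0.7 kcal/mol, the tert-butoxy member one of 1.8 kcal/mol, so that the fluoro member lies 1.1 kcal/mol lower. Run the tert-butoxy member's reaction forwards and the fluoro member's backwards, on paper: the energy of that exchange is the tert-butoxy member's reaction energy less the fluoro member's. From the gas phase to the conductor-like model of acetonitrile, +0.6 kcal/mol is the shift of the fluoro member's reaction energy and +1.3 kcal/mol that of the tert-butoxy member's; the difference reads +0.4 kcal/mol in the gas phase and +1.1 kcal/mol in the conductor-like model of acetonitrile and so changes by 0.7 kcal/mol. Within the class (242 counted pairs from 215 reactions), 0.5 kcal/mol is the median size of a difference's change, 0.8 kcal/mol that of a reaction energy's shift; in eight pairs out of ten the change is 1.1 kcal/mol or less; a lower member can be named in the gas phase in 153 pairs: in the conductor-like model of acetonitrile the same member is lower in 143, the other in none, and the call is too close in 10; this pair was itself counted. In the case of one more pair from this class, no correction is applied: the difference in the gas phase is taken over in the conductor-like model of acetonitrile, and eight times out of ten that misses by 1.1 kcal/mol or less; of the 153 ranked pairs the ranking survives in 143; the 0.5 kcal/mol of a difference compares with 0.8 kcal/mol for a reaction energy on its own: larger, though not double; whether the continuum model is right in itself, these counts do not say. The rule, applied to this pair, misses by 0.7 kcal/mol, within the 1.1 kcal/mol allowed; the call is too close in the gas phase; in the conductor-like model of acetonitrile the lower reaction energy belongs to the fluoro member.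

How often such an estimate holds was counted on some computed cases of the class; for further cases it may hold less often.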